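`CC(=O)O[C@H:3]1[CH2:6][C:4](c2ccccc2)=[N:9]1`

C6-C3 breaks, C6-C4 rises to a double bond, N9-C3 rises to a double bond, and C4-N9 drops to a single bond; no bond forms between atoms that were apart. The whole change is `CC(=O)O[C@H:3]1[CH2:6][C:4](c2ccccc2)=[N:9]1>>CC(=O)O/[CH:3]=[N:9]\[C:4](c1ccccc1)=[CH2:6]`. The reactant `CC(=O)O[C@H]1CC(c2ccccc2)=N1` is a four-membered ring of one nitrogen and three carbons, with one carbon-nitrogen double bond in the ring. With its labels it reads `CC(=O)O[C@H:3]1[CH2:6][C:4](c2ccccc2)=[N:9]1`. Going round the ring, the atoms are C3, C6, C4 and N9, and N9 is bonded back to C3. C3 is the stereogenic centre of the reactant: it carries one hydrogen and an acetoxy group, attached through oxygen, and it has C6 and N9 as its ring neighbours. C6 is an unsubstituted methylene group between C3 and C4. C4 carries a phenyl group and is the carbon of the ring's double bond. N9 carries no substituent.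

The product `C=C(/N=C\OC(C)=O)c1ccccc1`, with labels `CC(=O)O/[CH:3]=[N:9]\[C:4](c1ccccc1)=[CH2:6]`, is an isomer of the reactant and has no four-membered ring. Its open chain of heavy atoms runs C6, C4, N9, C3, with a double bond at each end and a single bond in the middle. C6 is now the terminal methylene group of the chain. The phenyl group stays on C4, which is now an inner atom of the chain, next to nitrogen. The acetoxy group and the hydrogen stay on C3, at the other end of the chain, and C3 is no longer a stereogenic centre. The acetyl part of the ester and the phenyl ring are drawn the same on both sides. At the carbon-nitrogen double bond of the product, the acetoxy oxygen and C4 stand on the same side.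

For this reaction's class there is a card, counted over 35 reactions that we computed ourselves; as drawn, each is a four-electron ring opening of a 1-azetine, and each has a path that joins its two ends; all of them are computed here along the path that forms the new stereogenic double bond in the (Z) form, start from a 2-methoxy-1-azetine with a group at position 4, a 2-phenyl-1-azetine with a group at position 4, a 4-methyl-1-azetine with a group at position 2 or a 1-azetine with a group at position 3, and have 11 to 15 non-hydrogen atoms in all. A barrier counts from the minimum at the reactant end of the path; all energies are electronic, at ωB97M-V/def2-TZVP//B3LYP-D3(BJ)/def2-SVP in the gas phase. The card's barriers have a median of 41.9 kcal/mol; eight of ten lie between 37.4 kcal/mol and 43.8 kcal/mol. How far such an estimate carries, the members show: left out in turn and given the median of the others, they are missed by 1.8 kcal/mol on the mean; for 69% of them the estimate lies within two kcal/mol. The card's estimate for this reaction, made without it, comes to 41.8 kcal/mol. Computed for this reaction itself, the barrier is 43.7 kcal/mol. That lies at the upper edge of the span of the card's middle eight tenths. The estimate is 1.9 kcal/mol too low; this miss is about as large as the card's mean error, 1.8 kcal/mol. At the saddle point, for C6-C3 eight of ten of the card's reactions have 2.15 Å to 2.23 Å, the card estimates 2.16 Å, and the calculation gives 2.14 Å. The saddle point is central, judged by how far the bond changes have come.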